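The question: how high is the barrier of the step drawn next, and how far does that number differ from one level of theory to another?

The step is `CC[C:2](=[O:6])/[C:4](CC#N)=[C:3](/C)[O:7][C:9](C)=O>>CC/[C:2]([O:6][C:9](C)=O)=[C:4](\CC#N)[C:3](C)=[O:7]`. On the left, C2 carries an ethyl group and a double bond to O6, and it is joined to C4. C4 carries a cyanomethyl group and a double bond to C3. C3 carries a methyl group and O7, and O7 carries an acetyl group, whose carbonyl carbon is C9. The chain from O6 to O7 runs through C2, C4 and C3. On the right, C9 stands on O6, and O7 is a carbonyl oxygen on C3. So O6-C9 forms and O7-C9 breaks. In the same step C3-O7 rises to a double bond, O6-C2 drops to a single bond, C2-C4 rises to a double bond and C4-C3 drops to a single bond. The step drawn here, read from left to right, is a 1,5-shift of an acyl group between the two oxygens of an enol ester of a 1,3-dicarbonyl compound.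

The saddle point and the minima on both sides were optimised at B3LYP-D3(BJ)/def2-SVP, and each other level is a single point on those geometries. What does going to each of the other levels do to the barrier? How high is the barrier at each level, and how large is the reaction energy?

What follows is electronic energy at B3LYP-D3(BJ)/def2-SVP in the gas phase wherever nothing else is named, with each barrier counted from the reactant at its lowest located minimum.

Take the level with the basis set of the geometry's own level: going from B3LYP-D3(BJ)/def2-SVP to B3LYP/def2-SVP//B3LYP-D3(BJ)/def2-SVP, in electronic energy in the gas phase, moves the barrier, counted from the reactant at its lowest located minimum, by 0.5 kcal/mol, which counts as about the same. Next comes the level with the same functional as the geometry's own and a second basis set: going from B3LYP-D3(BJ)/def2-SVP to B3LYP-D3(BJ)/6-31G(d)//B3LYP-D3(BJ)/def2-SVP, in electronic energy in the gas phase, moves the barrier, counted from the reactant at its lowest located minimum, by 0.1 kcal/mol, which counts as about the same. That second basis set also belongs to another level: going from B3LYP-D3(BJ)/def2-SVP to M06-2X/6-31G(d)//B3LYP-D3(BJ)/def2-SVP, in electronic energy in the gas phase, raises the barrier, counted from the reactant at its lowest located minimum, by 4.2 kcal/mol. A third basis set belongs to the remaining level: going from B3LYP-D3(BJ)/def2-SVP to PBE0-D3(BJ)/def2-TZVP//B3LYP-D3(BJ)/def2-SVP, in electronic energy in the gas phase, moves the barrier, counted from the reactant at its lowest located minimum, by 0.1 kcal/mol, which counts as about the same.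

Now the barriers themselves, in the same order of levels. On the geometries optimised at B3LYP-D3(BJ)/def2-SVP, the saddle point's and those of the minima on both sides, the barrier in electronic energy above the reactant at its lowest located minimum in the gas phase comes to 12.4 kcal/mol at B3LYP-D3(BJ)/def2-SVP, 12.8 kcal/mol at B3LYP/def2-SVP, 12.5 kcal/mol at B3LYP-D3(BJ)/6-31G(d), 16.6 kcal/mol at M06-2X/6-31G(d) and 12.4 kcal/mol at PBE0-D3(BJ)/def2-TZVP.

The two sides of the step remain to be set against each other, level by level. The calculation finds a reaction energy of 1.7 kcal/mol in electronic energy between the separate, relaxed molecules of the two sides at B3LYP-D3(BJ)/def2-SVP in the gas phase. Next comes a reaction energy of 2.6 kcal/mol in electronic energy between the separate, relaxed molecules of the two sides at B3LYP/def2-SVP//B3LYP-D3(BJ)/def2-SVP in the gas phase. Beside it stands a reaction energy of 1.8 kcal/mol in electronic energy between the separate, relaxed molecules of the two sides at B3LYP-D3(BJ)/6-31G(d)//B3LYP-D3(BJ)/def2-SVP in the gas phase. Then comes a reaction energy of 1.9 kcal/mol in electronic energy between the separate, relaxed molecules of the two sides at M06-2X/6-31G(d)//B3LYP-D3(BJ)/def2-SVP in the gas phase. The remaining figure is a reaction energy of 2.1 kcal/mol in electronic energy between the separate, relaxed molecules of the two sides at PBE0-D3(BJ)/def2-TZVP//B3LYP-D3(BJ)/def2-SVP in the gas phase.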